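Student: When methanol adds across this azadiene, how does the reaction run along its path, and where does the top of the barrier sit?

Start with what is drawn. One partner is `CO`, with labels `O[CH3:6]`: C6 is the methyl carbon, it carries the hydroxyl group, and H6 is one of its hydrogens. The other partner is `C=N/C(C)=C/N`, with labels `C/[C:9]([N:8]=[CH2:7])=[CH:4]\N`. There C7 is a terminal methylene carbon doubly bonded to N8, N8 is singly bonded to C9, C9 bears a methyl group and is doubly bonded to C4, and C4 bears an amino group. The product is `C/[C:9]([CH2:4]N)=[N:8]/[CH2:7][CH2:6]O`. Comparing the two sides, C6-H6 breaks, C4-H6 forms and C6-C7 forms. C7-N8 drops to a single bond, C9-N8 rises to a double bond, and C4-C9 drops to a single bond. The reacting atoms H6, C6, C7, N8, C9 and C4 form a ring of six atoms at the transition state.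

What would one expect from these structures alone? A forecaster reasoned that the amino group should make C4 pull H6 over as a proton-like hydrogen, a mistaken premise, since that group's π donation enriches the far carbon of the double bond, C9, rather than C4. It reasoned that C7 would take up electron density from C6 as the bond from C6 to H6 loosens. The forecaster thought that the hydroxyl group would give C6 only limited help. The forecaster judged the bond from the methyl carbon to its hydrogen to be strong and unassisted, so it expected a barrier above those usual for pericyclic steps. The forecaster argued that the hydrogen transfer would be the driving interaction, so the new bond to H6 should change before the carbon-carbon bond. It reasoned that trading one strong bond for another of like strength would bring scant overall gain, so the transition state should be late. The forecaster pictured the hydrogen motion as essentially over at the top, with the carbon-carbon bond expected to close on the way down, so the path would run in two stages.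

Now the calculation. Two conventions come before any number. For the energies, unless something else is named, an energy here is an electronic energy at B3LYP-D3(BJ)/def2-SVP in the gas phase, and a barrier is counted from the complex of the two partners. For the bonding, the bond orders are of Wiberg's kind, in the IAO basis and the charges are IAO charges.

Follow the path from the reactant end and look at where H6 stands between C6 and C4, and at the gap between C6 and C7: 24% into the stretch of the path in which the bonds change, the electronic energy at B3LYP-D3(BJ)/def2-SVP in the gas phase stands at 50.6 kcal/mol above the complex of the two partners; C4-H6 is 1.46 Å long (bond order 0.34), C6-C7 is 2.49 Å long (0.19), C6-H6 is 1.37 Å long (0.58).

How high is the top? The path's own summit is a barrier in electronic energy above the complex of the two partners at B3LYP-D3(BJ)/def2-SVP in the gas phase that comes to 54.9 kcal/mol. A single-point energy on the same geometry yields a barrier in electronic energy above the complex of the two partners at ωB97M-V/def2-TZVP//B3LYP-D3(BJ)/def2-SVP in the gas phase that comes to 57.9 kcal/mol. On the height, the blind forecast of 47.0 kcal/mol for the barrier in electronic energy above the complex of the two partners at B3LYP-D3(BJ)/def2-SVP in the gas phase lies 7.9 kcal/mol under the calculated value.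

Where on the path does that summit lie? The transition state lies at 32% of the stretch of the path in which the bonds change. As to its position, the blind forecast that the transition state would be late does not hold: judged by how far the bond changes have come, the transition state is central.

Beyond the top, the thing to watch is the distance from C6 to C7, with H6 now beside C4: 75% into the stretch of the path in which the bonds change, the electronic energy at B3LYP-D3(BJ)/def2-SVP in the gas phase stands at 35.8 kcal/mol above the complex of the two partners; C4-H6 is 1.10 Å long (bond order 0.88), C6-C7 is 2.14 Å long (0.75), C6-H6 is 1.97 Å long (0.04).

Do the bonds change one after the other? The blind forecast that C4-H6 would change before C6-C7 along the path has the numbers leaning its way: they put C4-H6 ahead, though not by enough on every measure for a firm call. Concerning the overall shape of the path, the forecast that the path would run in two stages does not hold: the path has a single stage.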